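Which bonds have to change? I write the step down and read it: `CS[C:4](=[S:7])[O:9][CH2:5][CH2:8]OC(C)C>>CS[C:4]([SH:7])=[O:9].CC(C)O[CH:8]=[CH2:5]`. H8-S7 forms. H8-C8 breaks. C5-O9 breaks. Three more bonds change in the drawing. C8-C5 rises to a double bond. O9-C4 rises to a double bond. C4-S7 drops to a single bond. I walk around the reacting atoms: H8 sits on C8, C8 is joined to C5, C5 to O9, O9 to C4, C4 to S7, and S7 receives H8. At the transition state these atoms form a ring of six atoms. One molecule goes in and two come out.

The step drawn here, read from left to right, is a Chugaev elimination.

Now I set out what is open. How high is the saddle point? From which zero do I count it? How far does the number move when I change the method on the same geometries? What does a solvent do to it? Where does the step end in energy?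

I fix the convention now. Barriers are counted from the reactant at its lowest located minimum; unless something else is named they are given in electronic energy, in the gas phase, at ωB97M-V/def2-TZVP//B3LYP-D3(BJ)/def2-SVP. For this saddle point the calculation gives a barrier in electronic energy above the reactant at its lowest located minimum at ωB97M-V/def2-TZVP//B3LYP-D3(BJ)/def2-SVP in the gas phase that comes to 47.4 kcal/mol.

Next, the zero. One molecule enters the step, and I have no pair of partners to deal with. The minimum at the reactant end of the path is a starting point of its own. From there I get a barrier in electronic energy above the minimum at the reactant end of the path at ωB97M-V/def2-TZVP//B3LYP-D3(BJ)/def2-SVP in the gas phase that comes to 47.4 kcal/mol.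

Now the method. I keep the geometries and line up the values. The barrier in electronic energy above the reactant at its lowest located minimum in the gas phase, always with the saddle point and the minima on both sides as optimised at B3LYP-D3(BJ)/def2-SVP, comes to 41.2 kcal/mol at B3LYP-D3(BJ)/def2-SVP, 48.9 kcal/mol at M06-2X/def2-TZVP, 44.0 kcal/mol at PBE0-D3(BJ)/def2-SVP, 47.7 kcal/mol at ωB97X-D/def2-SVP and 47.4 kcal/mol at ωB97M-V/def2-TZVP.

I hold each of three methods against the level of the geometry, one at a time. In electronic energy in the gas phase, the change from B3LYP-D3(BJ)/def2-SVP to PBE0-D3(BJ)/def2-SVP//B3LYP-D3(BJ)/def2-SVP raises the barrier, counted from the reactant at its lowest located minimum, by 2.8 kcal/mol. I take the next one. In electronic energy in the gas phase, the change from B3LYP-D3(BJ)/def2-SVP to ωB97X-D/def2-SVP//B3LYP-D3(BJ)/def2-SVP raises the barrier, counted from the reactant at its lowest located minimum, by 6.5 kcal/mol. I take the third. In electronic energy in the gas phase, the change from B3LYP-D3(BJ)/def2-SVP to M06-2X/def2-TZVP//B3LYP-D3(BJ)/def2-SVP raises the barrier, counted from the reactant at its lowest located minimum, by 7.7 kcal/mol.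

Solvent comes last. I have two media with two continuum models each, and I go through them in turn. Going from the gas phase to a conductor-like polarizable continuum model of toluene at B3LYP-D3(BJ)/def2-SVP, in electronic energy, moves the barrier, counted from the reactant at its lowest located minimum, by 0.9 kcal/mol, which counts as about the same. I switch the model. Going from the gas phase to the SMD (solvation model based on density) continuum model of toluene at B3LYP-D3(BJ)/def2-SVP, in electronic energy, moves the barrier, counted from the reactant at its lowest located minimum, by 0.6 kcal/mol, which counts as about the same. I switch the medium. Going from the gas phase to a conductor-like polarizable continuum model of acetonitrile at B3LYP-D3(BJ)/def2-SVP, in electronic energy, lowers the barrier, counted from the reactant at its lowest located minimum, by 1.7 kcal/mol. I switch the model once more. Going from the gas phase to the SMD (solvation model based on density) continuum model of acetonitrile at B3LYP-D3(BJ)/def2-SVP, in electronic energy, lowers the barrier, counted from the reactant at its lowest located minimum, by 1.7 kcal/mol.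

Where does the step lead? The step has a reaction energy in electronic energy between the minima at the two ends of the path at B3LYP-D3(BJ)/def2-SVP in the gas phase that comes to -1.3 kcal/mol. It also has a reaction energy in electronic energy between the minima at the two ends of the path at ωB97M-V/def2-TZVP//B3LYP-D3(BJ)/def2-SVP in the gas phase that comes to 0.5 kcal/mol.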